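`C[C@@]1([N+](=O)[O-])C[C@@H:4]2[C:6](=O)[O:9][C@H:5]1[CH:7]=[CH:3]2>>O=[C:6]=[O:9].C[C@@]1([N+](=O)[O-])C[CH:4]=[CH:3][CH:7]=[CH:5]1`

`C[C@@]1(c2ccccc2)C[C@@H:4]2[C:6](=O)[O:9][C@H:5]1[CH:7]=[CH:3]2>>O=[C:6]=[O:9].C[C@@]1(c2ccccc2)C[CH:4]=[CH:3][CH:7]=[CH:5]1`

Taken from left to right as drawn, each of the two reactions is a retro-Diels-Alder loss of carbon dioxide from the bicyclic adduct of a 2-pyrone and an alkene.

The single change between the two structures is one substituent: the nitro member has a nitro group where the phenyl member has a phenyl group. The nitro group is attached through its formally positive nitrogen, which also carries two oxygens, one of them formally negative; the phenyl group is attached through one carbon of its benzene ring. On the left-hand side of each reaction stands one molecule, in which three bridges link C4 to C5. One bridge is the carbonyl carbon C6 with the ring oxygen O9, a second is C3 and C7, and the third is a methylene carbon with a quaternary carbon. On the right-hand side stand two molecules: carbon dioxide, which holds C6 and O9, and a cyclohexadiene, which holds the remaining ring atoms. In both members, two bonds break: C4-C6 and C5-O9. O9-C6 rises to a double bond. C4-C3 and C7-C5 each rise to a double bond, and C3-C7 drops to a single bond. On both sides the changed group stands on the quaternary carbon, beside a methyl group. That carbon is bonded directly to C5, and the methylene carbon separates it from C4. The group therefore sits next to C5, on an atom whose own bonds stay in place, and it ends up in the cyclohexadiene.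

The level B3LYP-D3(BJ)/def2-SVP and the gas phase are common to the four reaction energies; lower means more negative or less positive, and a lower member is named only where the two differ by more than 1.0 kcal/mol; one definition serves both members: right-hand side less left-hand side, taken between the separate, relaxed molecules of the two sides; reactants and products keep the structures optimised at B3LYP-D3(BJ)/def2-SVP, where their harmonic frequencies are computed as well; in the zero-point-corrected energy each molecule's electronic energy is raised by the zero-point energy of its harmonic vibrations.

The nitro member has a reaction energy of -5.8 kcal/mol in electronic energy, the phenyl member one of -4.4 kcal/mol: the nitro member is lower in reaction energy by 1.4 kcal/mol.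

In the zero-point-corrected energy, -9.6 kcal/mol is computed as the reaction energy of the nitro member, -8.0 kcal/mol as that of the phenyl member; the two differ by 1.6 kcal/mol, with the nitro member the lower.

Run the phenyl member's reaction forwards and the nitro member's backwards, on paper: the energy of that exchange is the phenyl member's reaction energy less the nitro member's.

The step from electronic energy to the zero-point-corrected energy changes the reaction energy of the nitro member by -3.8 kcal/mol and that of the phenyl member by -3.6 kcal/mol; the difference was +1.4 kcal/mol and becomes +1.6 kcal/mol: a change of 0.2 kcal/mol.

For 107 counted pairs from 109 reactions of the class, 0.1 kcal/mol is the median size of a difference's change, 3.7 kcal/mol that of a reaction energy's shift; in eight pairs out of ten the change is 0.2 kcal/mol or less; of 50 pairs with a lower member in electronic energy, that member is still the lower in the zero-point-corrected energy in 48, the other one in none, and the call is too close in 2; this pair is one of the pairs counted for the class.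

If a further pair from the class is to be judged, the difference in electronic energy serves as the estimate in the zero-point-corrected energy, to within 0.2 kcal/mol eight times out of ten; in 48 of the 50 ranked pairs the lower member stays the same; for a single reaction energy the median shift is 3.7 kcal/mol: at least twice a difference's 0.1 kcal/mol; the 0.2 kcal/mol reflects how the differences scatter, not how accurate the harmonic treatment is.

This pair: a change of 0.2 kcal/mol in the difference, within the 0.2 kcal/mol that covers eight pairs in ten; the ranking is the same both times: the nitro member lies lower in electronic energy and in the zero-point-corrected energy.

How often such an estimate holds was counted on some computed cases of the class; for further cases it may hold less often.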